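`CCC/[C:8](C)=[S+:2]/[O-:5].CC(=O)[C:7]#[CH:1]`

Notes to self, on what I mean when I write "the barrier". Five atoms make up the ring in which the bonds change, C8, S2, O5, C1 and C7, in the reaction `CCC/[C:8](C)=[S+:2]/[O-:5].CC(=O)[C:7]#[CH:1]>>CCC[C@:8]1(C)[S:2][O:5][CH:1]=[C:7]1C(C)=O`.

The step drawn here, read from left to right, is a 1,3-dipolar cycloaddition of a sulfine (a thiocarbonyl oxide) to an alkyne.

Reading the left side: C8 carries a methyl group and a propyl chain and is double-bonded to S2, which bears a positive charge and holds O5 with its negative charge. In the other partner, C7 bears the acetyl group, C1 bears the hydrogen, and a triple bond joins them. Two bonds form, C8-C7 and O5-C1. C8-S2 drops to a single bond, and C7-C1 ends as a double bond inside the new ring.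

That gives me three open questions. How high is the saddle point above the two separated molecules? How far does that number move when the structures stay fixed and only the level changes? And what energy lies between the two ends of the path?

Convention for everything below: the level is ωB97M-V/def2-TZVP//B3LYP-D3(BJ)/def2-SVP in the gas phase and the energies are given in electronic energy, unless something else is named; a barrier is counted from the separated molecules.

For the saddle point of this step, the calculation finds a barrier of 17.8 kcal/mol in electronic energy above the separated molecules at ωB97M-V/def2-TZVP//B3LYP-D3(BJ)/def2-SVP in the gas phase.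

Now the same geometries under other levels. Keeping the structures of the saddle point and of the minima on both sides as B3LYP-D3(BJ)/def2-SVP gave them, the barrier in electronic energy above the separated molecules in the gas phase is 5.2 kcal/mol at B3LYP-D3(BJ)/def2-SVP, 14.1 kcal/mol at B3LYP/6-31G(d), 8.9 kcal/mol at M06-2X/6-31G(d) and 17.8 kcal/mol at ωB97M-V/def2-TZVP.

Next, each shift against the level that produced the geometries. Set against B3LYP-D3(BJ)/def2-SVP, B3LYP/6-31G(d)//B3LYP-D3(BJ)/def2-SVP raises the barrier, counted from the separated molecules, by 8.9 kcal/mol, both in electronic energy in the gas phase. In the same comparison, set against B3LYP-D3(BJ)/def2-SVP, M06-2X/6-31G(d)//B3LYP-D3(BJ)/def2-SVP raises the barrier, counted from the separated molecules, by 3.7 kcal/mol, both in electronic energy in the gas phase.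

That leaves the end of the path, the closed ring `CCC[C@:8]1(C)[S:2][O:5][CH:1]=[C:7]1C(C)=O`, with O5 now on C1 and C7 now on C8.

The step has a reaction energy of -57.2 kcal/mol in electronic energy between the minima at the two ends of the path at B3LYP-D3(BJ)/def2-SVP in the gas phase.

The step shows a reaction energy of -47.5 kcal/mol in electronic energy between the minima at the two ends of the path at ωB97M-V/def2-TZVP//B3LYP-D3(BJ)/def2-SVP in the gas phase.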